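In `CC(C)(C)[C:7]1=[CH:4][C:9](=O)[C:2]1(C)C>>CC(C)(C)[C:7]([CH:4]=[C:9]=O)=[C:2](C)C` the bond to be broken is C9-C2, and no bond forms between atoms that stood apart. The step drawn here, read from left to right, is an electrocyclic ring opening of a cyclobutenone to a vinylketene. The reactant `CC(C)(C)[C:7]1=[CH:4][C:9](=O)[C:2]1(C)C` is a four-membered carbocycle holding one ketone and one carbon-carbon double bond. C9 is the ketone carbon, and C4-C7 is the double bond of the ring. C2 is a saturated ring carbon bearing two methyl groups, C7 bears a tert-butyl group, and C4 bears one hydrogen. Breaking C9-C2 opens the ring, and the product `C[C:2](C)=[C:7]([CH:4]=[C:9]=O)C(C)(C)C` is an open chain. C9-C4 rises to a double bond, and C9 becomes the central carbon of a ketene unit, double-bonded to C4 on one side and to its oxygen on the other. C4-C7 drops to a single bond, which now links that ketene unit to an alkene. C7-C2 rises to a double bond and is that alkene, a tetrasubstituted one, with the tert-butyl group at C7 and both methyl groups at C2. C2 has changed from a saturated carbon into an alkene carbon, and C4 keeps its hydrogen as the vinylic carbon of the ketene end. Energies, geometries and harmonic frequencies alike come from B3LYP-D3(BJ)/def2-SVP, gas phase; throughout this class one molecule becomes another; both reaction energies are taken between the reactant and the product, each at its lowest located minimum, the reactant side's energy being taken off the product side's; each species counts as an ideal gas at 1 atm, 298.15 K. This step's reaction energy: 8.2 kcal/mol in electronic energy, 7.0 kcal/mol in free energy; the correction is -1.2 kcal/mol. -0.7 kcal/mol is the entropy term by itself: with the count of molecules unchanged, translation carries over and rotation nearly so; the remaining -0.5 kcal/mol of the correction comes from zero-point energy and thermal enthalpy. Over all 14,077 computed steps in which one molecule becomes another, whatever their class, none larger than 26 non-hydrogen atoms, the correction has a median of 0.0 kcal/mol, and four in five lie between -1.7 kcal/mol and +2.8 kcal/mol; a step of an unknown class can go by its electronic reaction energy alone, give or take 2.8 kcal/mol. Counting this class alone, 919 steps give a median correction of -1.8 kcal/mol, four in five between -2.7 kcal/mol and -0.9 kcal/mol; this step's own correction lies inside that range. For a further step of the class: take 1.8 kcal/mol off its electronic reaction energy to obtain the one in free energy; margin 0.9 kcal/mol (how far that range reaches from its median); a margin here is on the correction alone, not on the reaction energy's own accuracy. Worked on this step, the rule by the count of molecules keeps 8.2 kcal/mol; computed: 7.0 kcal/mol; 1.2 kcal/mol apart, inside the count's margin of 2.8 kcal/mol. The class's rule on this step: 8.2 kcal/mol less 1.8 kcal/mol gives 6.4 kcal/mol, 0.6 kcal/mol from the computed 7.0 kcal/mol, inside the class's margin of 0.9 kcal/mol; the nearer estimate is the class's.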